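`C[N+:2](C)([O-:9])[CH2:4]/[CH:3]=[CH:8]/C1CC1`

One group separates the two reactions: the substituent on C8 is cyclopropyl in one member and 4-bromophenyl in the other. The cyclopropyl member is drawn as `C[N+:2](C)([O-:9])[CH2:4]/[CH:3]=[CH:8]/C1CC1>>C[N:2](C)[O:9][C@@H:8](C1CC1)[CH:3]=[CH2:4]`, and the 4-bromophenyl member as `C[N+:2](C)([O-:9])[CH2:4]/[CH:3]=[CH:8]/c1ccc(Br)cc1>>C[N:2](C)[O:9][C@H:8](c1ccc(Br)cc1)[CH:3]=[CH2:4]`. The rest of the two amine oxides is identical: N2 carries two methyl groups and the oxygen O9, and C4 links N2 to the double bond between C3 and C8. In both reactions the C8-O9 bond forms and the C4-N2 bond breaks, while C3-C4 rises to a double bond and C8-C3 drops to a single bond. The varied group thus sits directly on an atom that gains a bond, whereas the breaking bond lies at C4, joined to C8 through C3.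

Three questions are open. What does the exchange do to the barrier? Does the forming bond at C8 respond at the transition state, and does the C4-N2 bond, away from the group, respond too? Which of the two bonds has come further in each member?

The level is ωB97M-V/def2-TZVP//B3LYP-D3(BJ)/def2-SVP in the gas phase, the energies are given in electronic energy and a barrier is counted from the reactant at its lowest located minimum, unless something else is named. In the calculation, going from the cyclopropyl member to the 4-bromophenyl member raises the barrier in electronic energy above the reactant at its lowest located minimum at ωB97M-V/def2-TZVP//B3LYP-D3(BJ)/def2-SVP in the gas phase by 2.0 kcal/mol, from 20.1 kcal/mol to 22.1 kcal/mol. For comparison, the barrier in electronic energy above the reactant at its lowest located minimum at B3LYP-D3(BJ)/def2-SVP in the gas phase for the cyclopropyl member, 9.9 kcal/mol, and that for the 4-bromophenyl member, 10.3 kcal/mol, are about the same.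

Now the two transition states, taken bond by bond. Charges are IAO charges and bond orders are Wiberg bond orders in the IAO basis, at B3LYP-D3(BJ)/def2-SVP. The group stands on C8, and C8-O9 is the new bond at that atom. How long is it at the saddle point in each member? In the optimised structures, C8-O9 at the transition state of the 4-bromophenyl member, 2.21 Å, is longer than that bond at the transition state of the cyclopropyl member, 2.17 Å. The next bond to ask about is C4-N2, at the other end of the three-carbon chain from the group. How do the two members compare there? C4-N2 at the transition state of the 4-bromophenyl member, 2.24 Å, is longer than that bond at the transition state of the cyclopropyl member, 2.18 Å.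

Which bond has come further within each member? At the transition state of the cyclopropyl member, C4-N2 is further along than C8-O9, and C4-N2 is further along than C8-O9 at the transition state of the 4-bromophenyl member. The transition state is central in both members.

What charge do the atoms of the new bond carry at that point? The charge on C8 at the transition state of the 4-bromophenyl member, -0.05 e, is more negative than that at the transition state of the cyclopropyl member, -0.02 e, and the charge on O9 at the transition state of the 4-bromophenyl member, -0.46 e, is more positive than that at the transition state of the cyclopropyl member, -0.49 e. At the two ends of the breaking bond, the two members are about the same in the charge on C4 and the charge on N2, all at the transition state.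

Where does the step end in each case? Over the whole step, the calculation finds that the reaction energy in electronic energy between the reactant and the product, each at its lowest located minimum at ωB97M-V/def2-TZVP//B3LYP-D3(BJ)/def2-SVP in the gas phase for the cyclopropyl member, -12.3 kcal/mol, is lower than that for the 4-bromophenyl member, -9.5 kcal/mol.

Does the C4-N2 distance at the transition state go along with the barrier here?

In this pair the lower barrier in electronic energy above the reactant at its lowest located minimum at ωB97M-V/def2-TZVP//B3LYP-D3(BJ)/def2-SVP in the gas phase goes with the shorter C4-N2 distance at the transition state.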